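Here is the step: `Fc1ccccc1[C@@H:1]([CH3:8])[O:6][CH:9]=[O:7]>>Fc1ccccc1[CH:1]=[CH2:8].[O:6]=[CH:9][OH:7]`. The forecaster thought of the carbonyl oxygen O7 reaching across to H8 on the methyl carbon C8. The drawing shows O7 as the carbonyl oxygen of the formate group and O6 as the ester oxygen on C1. C1 is the benzylic carbon, and it carries the fluorinated ring and the methyl carbon C8. As drawn, H8-O7 forms, while H8-C8 and C1-O6 break. C8-C1 rises to a double bond, O6-C9 rises to a double bond and C9-O7 drops to a single bond. The step drawn here, read from left to right, is an ester pyrolysis (syn elimination of an acid from a carboxylic or carbonic ester).

The forecaster reasoned that the carbonyl oxygen would be a weak base and that the methyl hydrogens would be poorly acidic. It argued that the hydrogen transfer should therefore carry the larger share of the barrier. The forecaster inferred a figure for that barrier from these points. The forecaster pictured H8 near the midpoint between C8 and O7, with the transfer expected to be somewhat past that midpoint. The forecaster expected a stretched H8-C8 and a new H8-O7 that would be the shorter of the two. It expected C1-O6 to be well broken at the transition state. The forecaster concluded that a well-broken C1-O6 and a hydrogen near the midpoint should mean a central transition state.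

Now to the calculation, beginning with the geometry. The level is ωB97M-V/def2-TZVP//B3LYP-D3(BJ)/def2-SVP in the gas phase and the energies are given in free energy (harmonic, 1 atm), unless something else is named; a barrier is counted from the minimum at the reactant end of the path.

The bond from the methyl carbon to the moving hydrogen is the place to start. The optimised reactant has an H8-C8 distance of 1.10 Å at the reactant end of the path, and the saddle point has an H8-C8 distance of 1.26 Å at the transition state. The forecast of 1.35 Å for H8-C8 is 0.09 Å longer than the calculated value and counts as a hit.

On the oxygen side, the optimised saddle point has an H8-O7 distance of 1.40 Å. The forecast of 1.25 Å for H8-O7 is 0.15 Å shorter than the calculated value. The guess that H8 would be past the midpoint, with H8-O7 shorter than H8-C8, does not hold: at the saddle point H8 is still closer to C8. The formic acid among the products shows an H8-O7 distance of 0.98 Å at the product end of the path.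

The next question concerns the carbon-oxygen bond at the benzylic carbon. The computed path shows a C1-O6 distance of 1.46 Å at the reactant end of the path, and then a C1-O6 distance of 2.19 Å at the transition state. The same saddle point has an angle H8-C8-C1-O6 of -9° at the transition state.

How high is that saddle point? The climb to it is a barrier in free energy (harmonic, 1 atm) above the minimum at the reactant end of the path at ωB97M-V/def2-TZVP//B3LYP-D3(BJ)/def2-SVP in the gas phase that comes to 41.9 kcal/mol. The blind forecast of 40.0 kcal/mol for the barrier in free energy (harmonic, 1 atm) above the minimum at the reactant end of the path at ωB97M-V/def2-TZVP//B3LYP-D3(BJ)/def2-SVP in the gas phase lies 1.9 kcal/mol under the calculated value and counts as a hit.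

The step as a whole carries a reaction energy of 6.2 kcal/mol in free energy (harmonic, 1 atm) between the minima at the two ends of the path at ωB97M-V/def2-TZVP//B3LYP-D3(BJ)/def2-SVP in the gas phase. The path has a single stage.

What remains is how far each bond has moved at the top of the climb. Charges are IAO charges and bond orders are Wiberg bond orders in the IAO basis, at B3LYP-D3(BJ)/def2-SVP.

Around the moving hydrogen, the saddle point has H8-C8 with a bond order of 0.54 at the transition state and H8-O7 with a bond order of 0.30. In the carbon frame there is C1-O6 with a bond order of 0.25 and C8-C1 with a bond order of 1.30. The formate part has O6-C9 with a bond order of 1.50 and C9-O7 with a bond order of 1.46. The bond order of C1-O6 at the transition state, 0.25, is smaller than that of H8-C8, 0.54.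

For the moving hydrogen itself, the calculation pairs H8 with a charge of 0.15 e at the reactant end of the path with H8 with a charge of 0.26 e at the transition state. The ester oxygen pairs O6 with a charge of -0.34 e at the reactant end of the path with O6 with a charge of -0.50 e at the transition state.

Now the progress of each bond. H8-O7 has covered 37% of the way to its product bond order, and H8-C8 has covered 44% of the way to its product bond order. C1-O6 has covered 71% of the way to its product bond order. C1-O6 is further along than H8-C8 at the transition state, and at the transition state, C1-O6 is further along than H8-O7. The three forming and breaking bonds have made 51% of their change in bond order on average at the transition state, with a synchronicity of 0.80 at the transition state. The blind forecast that the transition state would be central holds: this is a central transition state.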